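`[H]/N=[C:5]1\[O:1][CH2:8][C:3]1(C)C`

The bonds C3-C8, O1-C5, C3-C5 and C8-O1 are those that change in `[H]/N=[C:5]1\[O:1][CH2:8][C:3]1(C)C>>C[C:3](C)=[C:5]=N.[O:1]=[CH2:8]`. The class of this step gathers steps that start from one molecule, drawn from two public data sets and recomputed alike, in each of which, as here, a carbon-carbon bond breaks, a carbon-oxygen bond breaks, a carbon-carbon single bond becomes a double bond and a carbon-oxygen single bond becomes a double bond. In the steps of one class the same bonds change and the same ones share an atom; the members have at most 9 non-hydrogen atoms. The reactant `[H]/N=[C:5]1\[O:1][CH2:8][C:3]1(C)C` is an oxetane: a four-membered ring of one oxygen and three carbons, in which O1 is bonded to C5 and C8, and C3 is bonded to C5 and C8. C5 carries an exocyclic imine, a double bond to a nitrogen that bears one hydrogen. C3 is a quaternary carbon with two methyl groups, C8 is a methylene carbon, and O1 has only its two ring bonds. The four bonds of the ring are the four bonds that change. C3-C8 breaks and O1-C5 breaks, which parts the ring into two molecules. C3-C5 rises to a double bond in the ketenimine `C[C:3](C)=[C:5]=N`, where C5 stands between that bond and its double bond to nitrogen, and C3 bears the two methyl groups. C8-O1 rises to a double bond in formaldehyde `[CH2:8]=[O:1]`, where C8 bears two hydrogens and O1 nothing further. Gas phase, electronic energies, barriers from the minimum at the reactant end of the path; the geometries come from B3LYP-D3(BJ)/def2-SVP. At B3LYP-D3(BJ)/def2-SVP this step's barrier is 65.1 kcal/mol, at ωB97M-V/def2-TZVP 66.8 kcal/mol: a move by +1.7 kcal/mol. Among the 99 steps of its class computed alike the median move is +3.8 kcal/mol; between +1.7 kcal/mol and +5.4 kcal/mol lie eight of ten: this step lies at the lower edge of that span. What carries over to a next step computed alike is the barrier at B3LYP-D3(BJ)/def2-SVP plus the class's median, with an allowance of 2.1 kcal/mol, as an estimate of the barrier at ωB97M-V/def2-TZVP: it held in eight of ten or more of these steps. With nothing added this step's barrier at B3LYP-D3(BJ)/def2-SVP lies 1.7 kcal/mol from the one at ωB97M-V/def2-TZVP; the class's median brings it to 68.9 kcal/mol, which is 2.1 kcal/mol off: within the allowance; for this one step adding the median widens the miss. This step is itself among the 99 steps counted.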